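Two bonds have to be made and none broken outright in `C=C[C:5]#[N+:6][O-:9].COC(=O)[C:7]1=[CH:1]C(=O)C=CC1=O>>C=C[C:5]1=[N:6][O:9][C@:7]2(C(=O)OC)C(=O)C=CC(=O)[C@H:1]12`: C5-C1 and O9-C7. The step drawn here, read from left to right, is a 1,3-dipolar cycloaddition of a nitrile oxide to an alkene. The nitrile oxide is `C=C[C:5]#[N+:6][O-:9]`, with the atoms C5, N6 and O9 in a row. C5 carries a vinyl group and is joined to N6 by a triple bond; N6 bears the formal positive charge, and O9, the terminal oxygen, bears the formal negative charge. The alkene is `COC(=O)[C:7]1=[CH:1]C(=O)C=CC1=O`, a quinone: a six-membered carbocycle with two ketone groups facing each other across the ring and two carbon-carbon double bonds. The double bond that reacts is C1-C7. C7 carries a methyl ester group and C1 carries a hydrogen, and each of the two stands next to a ketone carbon. The other ring double bond has no labelled atom and stays as drawn. The pairing as drawn puts the oxygen of the nitrile oxide on the carbon with the ester group, and the nitrile carbon on the carbon with the hydrogen. C5-N6 drops from a triple to a double bond, and C1-C7 drops to a single bond. At the saddle point the reacting atoms form a ring of five atoms, and a carbonyl group conjugated with the reacting C1-C7 double bond lies s-cis to that bond. The product has a new five-membered ring of C5, N6, O9, C7 and C1, fused to the six-membered ring along C1-C7, and the formal charges are gone. C5 still bears the vinyl group, C7 now bears O9 and the ester group, C1 bears C5 and its hydrogen, and C1 and C7 are stereocentres as drawn. The geometries come from B3LYP-D3(BJ)/def2-SVP; the barriers, electronic energies in the gas phase, count from the complex of the two partners. Counted from the separated molecules this step's barrier at B3LYP-D3(BJ)/def2-SVP is 1.3 kcal/mol: the two first bind to a complex 10.0 kcal/mol below them, and it is from that complex that the climb to the saddle point starts; so the barriers here count from it. Keep basis-set superposition in mind: with a double-zeta basis, partners that sit close use each other's basis functions, so the complex and the saddle point both come out a few kcal/mol too low relative to the separated molecules. This step's barrier is 11.3 kcal/mol at B3LYP-D3(BJ)/def2-SVP and 14.1 kcal/mol at ωB97M-V/def2-TZVP: it moves by +2.8 kcal/mol. In its class, 1,474 steps computed alike, the same change comes to +2.7 kcal/mol in the median and to between +1.7 kcal/mol and +3.5 kcal/mol in eight of ten: this step lies inside that span. In eight of ten or more of these steps the class's median, added to the barrier at B3LYP-D3(BJ)/def2-SVP, gave the barrier at ωB97M-V/def2-TZVP to within 1.0 kcal/mol: on a next step of the class computed alike allow for that much. For this step the sum is 14.0 kcal/mol and the barrier at ωB97M-V/def2-TZVP 14.1 kcal/mol: 0.1 kcal/mol apart, within the allowance; with nothing added the two barriers lie 2.8 kcal/mol apart; this step is itself among the 1,474 steps counted.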